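`Clc1ccccc1-c1ccc([C:2]2=[CH:8][C:5](=[O:7])[C:9](=[O:3])[O:4]2)cc1`

Read the drawing from the ring outward: a para-substituted phenyl ring stands on C2, a hydrogen on C8, the ketone oxygen O7 on C5 and the ester carbonyl oxygen O3 on C9, as in `Clc1ccccc1-c1ccc([C:2]2=[CH:8][C:5](=[O:7])[C:9](=[O:3])[O:4]2)cc1>>Clc1ccccc1-c1ccc([C:2]([CH:8]=[C:5]=[O:7])=[O:4])cc1.[C-:9]#[O+:3]`.

As drawn, from left to right, this step is a loss of carbon monoxide from a furan-2,3-dione to an alpha-oxoketene.

The reactant holds a five-membered ring of four carbons and one oxygen. Going round it, O4 is joined to C2 and to C9, C9 is joined to C5, C5 to C8, and C8 to C2 through the one carbon-carbon double bond of the ring. C5 and C9 are neighbouring carbonyl carbons. The phenyl ring on C2 bears a second phenyl ring at its para position, and this second ring carries a chlorine ortho to the link between the two rings. No atom of either aryl ring is labelled, and the chlorine stands on an unlabelled part of the molecule.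

Two ring bonds break: O4-C9 and C9-C5. These are the two bonds that hold C9 in the ring, and the ring is open once both are gone. C9 and O3 end up as carbon monoxide: C9-O3, a double bond in the reactant, rises to a triple bond, drawn with a formal negative charge on C9 and a formal positive charge on O3. The open chain runs through C2, C8 and C5. O4 stays on C2, and O4-C2 rises to a double bond, which makes C2 a ketone carbon bearing the aryl group. C8-C2 drops to a single bond. C5-C8 rises to a double bond. C5 is now the ketene carbon, with double bonds to C8 and to O7, and C8 still bears its hydrogen.

Counted from the reactant at its lowest located minimum; in this class one molecule passes through the saddle point; all at B3LYP-D3(BJ)/def2-SVP, geometries and harmonic frequencies too, as an ideal gas at 298.15 K and 1 atm.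

From electronic to Gibbs free energy a barrier adds three changes: zero-point energy, thermal enthalpy, and entropy times minus the temperature.

This reaction's barrier: 28.8 kcal/mol in electronic energy, 24.3 kcal/mol in free energy; the correction is -4.5 kcal/mol.

The entropy term alone comes to -2.4 kcal/mol: a single molecule keeps its translation and nearly all its rotation on the way to the saddle point.

Over 313 counted reactions of the class: a median of -4.0 kcal/mol, -4.5 kcal/mol to -3.2 kcal/mol for four in five; here it lies at the lower end of that range.

A margin of 0.8 kcal/mol around the electronic barrier less 4.0 kcal/mol took in at least four in five of these reactions: keep it for a further reaction.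

28.8 kcal/mol less 4.0 kcal/mol leaves 24.8 kcal/mol; computed: 24.3 kcal/mol; the gap, 0.5 kcal/mol, lies inside the margin.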